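What does the step `O=C(C(F)(F)F)/[C:5]([CH3:4])=[CH:6]/[CH:9]=[O:2]>>O=C(C(F)(F)F)[C:5](=[CH2:4])/[CH:6]=[CH:9]\[OH:2]` do to its bonds, and how high is its barrier?

H4-O2 has to be made and H4-C4 has to be broken. As drawn, from left to right, this step is a [1,5] sigmatropic shift of hydrogen from a methyl group, cis to the carbonyl group, to the oxygen of an enone or enal, giving a dienol. Start with the reactant. Its carbon chain runs from the methyl carbon C4 to C5, across the double bond to C6, and on to C9, the aldehyde carbon, which carries O2 as its carbonyl oxygen. C4 bears three hydrogens, H4 among them. C5 bears, besides C4 and C6, a ketone carbonyl group whose other substituent is a trifluoromethyl group. C6 and C9 bear one hydrogen each. The drawn bonds of the chain change as well: C4-C5 rises to a double bond, C5-C6 drops to a single bond, C6-C9 rises to a double bond, and C9-O2 drops to a single bond. In the product, C4 is a methylene end with two hydrogens, O2 is a hydroxyl oxygen bearing the former H4, and the new C6-C9 double bond has O2 and C5 cis to each other.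

Both barriers count from the reactant at its lowest located minimum, at B3LYP-D3(BJ)/def2-SVP, with geometries and harmonic frequencies of that level, as an ideal gas at 298.15 K and 1 atm; in this class one molecule passes through the saddle point. Zero-point energy, thermal enthalpy and entropy all change on the way up; the first two changes, and minus the temperature times the third, make the electronic barrier a free energy of activation. The correction of -1.3 kcal/mol carries this step's electronic barrier, 28.2 kcal/mol, to the barrier in free energy, 26.9 kcal/mol. Among 225 steps of this class the correction runs from -2.0 kcal/mol to -1.2 kcal/mol in four cases of five, with -1.6 kcal/mol as its median; the step told here lies inside that range. An estimate for a further step of the class: its electronic barrier with 1.6 kcal/mol taken off, give or take 0.4 kcal/mol; at least four counted steps in five bear that out. Here: 26.6 kcal/mol with the median correction, 26.9 kcal/mol by the calculation: 0.3 kcal/mol apart, inside the margin.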